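Two new carbon-carbon bonds have to be made in `C/[CH:8]=[CH:1]/COC/[CH:6]=[C:3](\C(F)(F)F)[CH:4]=[CH2:5]>>C[C@@H:8]1[CH2:5][CH:4]=[C:3](C(F)(F)F)[C@@H:6]2COC[C@H:1]21`: C5-C8 and C6-C1. The step drawn here, read from left to right, is an intramolecular Diels-Alder reaction.

Start with the open-chain molecule on the left and walk along it. A methyl group sits on C8, and C8 is double-bonded to C1, which gives the alkene partner of the step. C1 carries a methylene group, that methylene is attached to the ether oxygen, and a second methylene group runs from the oxygen to C6. The tether between C1 and C6 therefore holds three atoms. C6 is double-bonded to C3, C3 is singly bonded to C4, and C4 is double-bonded to C5, which gives the diene, with C6 and C5 as its two ends.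

Now the groups at the reacting atoms. The trifluoromethyl group stands on C3, an inner carbon of the diene, right next to C6. C4 carries one hydrogen and C5 carries two, so that end of the diene is a bare methylene. On the alkene, the methyl group marks C8 and the tether marks C1.

The rest of the bookkeeping is a shift of double bonds. C4-C3 rises to a double bond. C5-C4 drops to a single bond, C3-C6 drops to a single bond, and C8-C1 drops to a single bond.

The product on the right is two rings sharing one bond. One is a six-membered ring of carbon atoms, and the other is a five-membered ring holding the ether oxygen. C6-C1 is the new bond that closes the oxygen ring and is shared by both rings, while C5-C8 is a new bond of the carbocycle alone. The ring double bond now lies between C3 and C4, with the trifluoromethyl group still on C3. C8, C6 and C1 each end up with one hydrogen and three different carbon substituents, and the drawing gives a definite configuration at all three.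

A bond's progress is the share made of its change in Wiberg bond order from end to end of the path; the energies, electronic, in the gas phase, at B3LYP-D3(BJ)/def2-SVP, count from the minimum at the reactant end of the path. This step's barrier is 17.6 kcal/mol and its reaction energy -40.0 kcal/mol. The saddle point in numbers: C5-C8 2.39 Å (bond order 0.31) and C6-C1 2.15 Å (bond order 0.36). The 166 steps of its class, computed alike, have a median of 35% for how far the two forming bonds have come at the saddle point, and eight of ten lie between 33% and 38%; here it is 34% on the mean: this step lies at the lower edge of that span, within a point of its end. Halved at the median of their reaction energies, -36.3 kcal/mol, these steps show a median of 34% at the saddle points of the more downhill half and of 37% in the other half: in this class the bonds have come less far at the saddle points of the more downhill steps; this step is of the more downhill half. Three classes computed alike, in the order of their median reaction energies, each with that median and with the median of how far the bonds have come at its saddle points: this step's class, 166 steps: -36.3 kcal/mol, 35%; a retro-Diels-Alder loss of an alkene from a bicyclooctadiene to an arene, 43 steps: -10.3 kcal/mol, 50%; an ester pyrolysis (syn elimination of an acid from a carboxylic or carbonic ester), 54 steps: +9.6 kcal/mol, 53%. On a next step of this step's class allow for 3 points to either side of the class's median: eight of ten or more of its steps lie within that; less far the more downhill that next step is.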